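In `[H]/[N:9]=[CH:5]\C(=O)C=O` the reacting carbon C5 carries one hydrogen and is doubly bonded to N9, which carries a hydrogen of its own. On its other side C5 is joined to a ketone carbon, and an aldehyde group comes next in the chain. The partner is water, `[OH2:7]`, with H7 bonded to O7. The product `O=CC(=O)[CH2:5][NH:9][OH:7]` has the hydroxyl oxygen on nitrogen and the transferred hydrogen on carbon. Reading one side against the other, O7-H7 breaks, C5-H7 forms, N9-O7 forms, and C5-N9 drops to a single bond. All of this is drawn as one step, and at the saddle point the reacting atoms C5, N9, O7 and H7 form a ring of four atoms.

The structures tell which bonds change; they are silent on the height of the barrier. How high is it at the level where the geometries were found, and what do the other levels give as single points on those same geometries? A convention comes before any energy: what follows is electronic energy at B3LYP-D3(BJ)/def2-SVP in the gas phase wherever nothing else is named, with each barrier counted from the separated molecules. The optimisation level itself yields a 61.9 kcal/mol barrier in electronic energy above the separated molecules at B3LYP-D3(BJ)/def2-SVP in the gas phase. Leaving the dispersion correction out of the level's name, the single points give a 64.1 kcal/mol barrier in electronic energy above the separated molecules at B3LYP/def2-SVP//B3LYP-D3(BJ)/def2-SVP in the gas phase. The third level, with another name in both places, returns a 71.3 kcal/mol barrier in electronic energy above the separated molecules at M06-2X/def2-TZVP//B3LYP-D3(BJ)/def2-SVP in the gas phase.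

How far does each of these numbers stand from that of the geometry's own level? Taking the levels in the same order, set against B3LYP-D3(BJ)/def2-SVP, B3LYP/def2-SVP//B3LYP-D3(BJ)/def2-SVP raises the barrier, counted from the separated molecules, by 2.2 kcal/mol, both in electronic energy in the gas phase. For the remaining level, set against B3LYP-D3(BJ)/def2-SVP, M06-2X/def2-TZVP//B3LYP-D3(BJ)/def2-SVP raises the barrier, counted from the separated molecules, by 9.4 kcal/mol, both in electronic energy in the gas phase.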